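The forecaster could see the structures and the bonds that change, but could see no number of the calculation. The reaction before it was `c1ccc([N+:9](=[CH2:2])[O-:6])cc1.CC(=O)O[CH:7]=[CH2:4]>>CC(=O)O[C@H:7]1[CH2:2][N:9](c2ccccc2)[O:6][CH2:4]1`. The step drawn here, read from left to right, is a 1,3-dipolar cycloaddition of a nitrone to an alkene. Partner A is `[CH2:2]=[N+:9]([O-:6])c1ccccc1`, which bears C2, O6 and N9, and partner B is `[CH2:4]=[CH:7]OC(C)=O`, which bears C4 and C7.

The drawing shows a phenyl group on N9 and formal charges on N9 and O6. C2 is the methylene end of the dipole, C4 is the methylene end of the alkene, and C7 carries the acetoxy group. Two bonds form, C2-C7 and O6-C4, so the chain of C2, N9 and O6 closes with C7 and C4 into a ring of five atoms. C2-N9 drops to a single bond, and C7-C4 drops to a single bond as well. In the product, C7 is bonded to C2 and C4, and O6 is bonded to N9 and C4. The drawing holds no energy and no distance, and a forecaster would have to reason toward both.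

The forecaster reasoned that the phenyl group on N9 would conjugate with the dipole and lower its frontier orbitals somewhat. It reasoned that the acetoxy oxygen would donate into the alkene and raise the orbitals of partner B. The forecaster judged that this pairing of orbitals would fix the height of the barrier above the complex of the two partners. The forecaster reasoned that C2-C7 should be the shorter of the two new bonds, with the soft nitrone carbon meeting an alkene carbon polarized by its oxygen. It expected the bond from O6 to the terminal methylene C4 to be the longer one. The forecaster reasoned that both distances would stay apart from their final values and that both partners would be only partly pyramidalized. From this it concluded that the transition state would be central.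

The energies come next. The setting, unless another is named: electronic energy, ωB97M-V/def2-TZVP//B3LYP-D3(BJ)/def2-SVP, the gas phase, with a barrier measured from the complex of the two partners. The frontier orbitals open the account: partner A has the HOMO of partner A at -6.2 eV at B3LYP-D3(BJ)/def2-SVP and the LUMO of partner A at -1.6 eV at B3LYP-D3(BJ)/def2-SVP. Partner B has the HOMO of partner B at -7.0 eV at B3LYP-D3(BJ)/def2-SVP and the LUMO of partner B at -0.5 eV at B3LYP-D3(BJ)/def2-SVP. The gap from the HOMO of partner B to the LUMO of partner A at B3LYP-D3(BJ)/def2-SVP, 5.4 eV, is smaller than the gap from the HOMO of partner A to the LUMO of partner B at B3LYP-D3(BJ)/def2-SVP, 5.7 eV. Bringing each partner into its shape at the saddle point has a price, and the electronic distortion energy of partner A at B3LYP-D3(BJ)/def2-SVP in the gas phase, 12.1 kcal/mol, is larger than that of partner B, 9.4 kcal/mol. Against that price stands an electronic interaction energy of -19.3 kcal/mol between the two distorted partners at the transition state at B3LYP-D3(BJ)/def2-SVP in the gas phase. The 12.1 kcal/mol of electronic energy to distort partner A, the 9.4 kcal/mol of electronic energy to distort partner B and the electronic interaction energy of -19.3 kcal/mol between them add up to the barrier of 2.2 kcal/mol in electronic energy above the separated molecules at B3LYP-D3(BJ)/def2-SVP in the gas phase. For the climb out of the complex, the calculation arrives at a 15.3 kcal/mol barrier at ωB97M-V/def2-TZVP//B3LYP-D3(BJ)/def2-SVP in the gas phase, in electronic energy, above the complex of the two partners. The blind forecast of 19.0 kcal/mol for the barrier in electronic energy above the complex of the two partners at ωB97M-V/def2-TZVP//B3LYP-D3(BJ)/def2-SVP in the gas phase proved 3.7 kcal/mol too high. At the other end of the path lies the closed ring, and the calculation gives a reaction energy of -32.8 kcal/mol at ωB97M-V/def2-TZVP//B3LYP-D3(BJ)/def2-SVP in the gas phase, in electronic energy, between the minima at the two ends of the path. Along the path the bonds change in one stage.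

Now the geometry of the saddle point. The optimised structure has C2-C7 measuring 2.14 Å at the transition state. The forecast of 2.18 Å for C2-C7 proved 0.04 Å too long, which counts as a hit. For the new bond to oxygen, the structure has O6-C4 measuring 2.16 Å. The forecast of 2.30 Å for O6-C4 proved 0.14 Å too long, which counts as a hit. The closed ring has C2-C7 measuring 1.54 Å at the product end of the path and O6-C4 measuring 1.45 Å.

Two further quantities describe the saddle point. By bond order is meant the Wiberg bond order in the IAO basis, by charge the IAO charge, at B3LYP-D3(BJ)/def2-SVP. Among the new bonds, the bond order of C2-C7 at the transition state, 0.40, is larger than that of O6-C4, 0.34. Elsewhere in the reacting ring the calculation has a bond order of 1.32 for C2-N9 at the transition state, a bond order of 1.50 for C7-C4 and a bond order of 1.22 for N9-O6. The carbon end of the dipole carries a charge of -0.25 e on C2 at the reactant end of the path, beside a charge of -0.19 e on C2 at the transition state. Its oxygen end shows a charge of -0.50 e on O6 at the reactant end of the path, beside a charge of -0.44 e on O6 at the transition state. The methylene end of the alkene shows a charge of -0.31 e on C4 at the reactant end of the path, beside a charge of -0.24 e on C4 at the transition state.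

How far along the path does the saddle point stand? C2-C7 has covered 40% of the way to its product bond order, and O6-C4 has covered 35% of the way to its product bond order. On average the two forming bonds stand at 38% of their change in bond order, with a synchronicity of 0.93 at the transition state. The blind forecast that the transition state would be central does not hold: this is an early transition state.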